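Two bonds are at issue in `C[S@:8](=O)[O:4][CH2:7][C:3](C1OCCO1)=[CH2:9]>>C[S@@:8](=O)([CH2:9][C:3](C1OCCO1)=[CH2:7])=[O:4]`. C9-S8 forms. C7-O4 breaks. As drawn, from left to right, this step is a [2,3] rearrangement of an allyl sulfinate to an allyl sulfone.

What is the molecule on the left, `[CH2:9]=[C:3]([CH2:7][O:4][S@:8](C)=O)C1OCCO1`? S8 carries a methyl group, a doubly bonded oxygen and O4, and O4 is bonded to the methylene carbon C7. C7 is joined to C3, and C3 is doubly bonded to the terminal methylene carbon C9. C3 also bears a dioxolane ring, a five-membered ring of three carbons and two oxygens, through the ring carbon that lies between the two oxygens.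

What is the molecule on the right, `[CH2:7]=[C:3]([CH2:9][S:8](C)(=O)=[O:4])C1OCCO1`? S8 bears the methyl group, two doubly bonded oxygens, one of them O4, and the methylene carbon C9. C9 is joined to C3, and C7 is now the terminal methylene carbon, doubly bonded to C3.

What else changes in the drawing? O4-S8 rises to a double bond. C3-C7 rises to a double bond, and C9-C3 drops to a single bond. The sulfur is bonded at C9, the other end of the three-carbon chain from the carbon that held O4.

Only the level of the energy changes: the geometries are those of B3LYP-D3(BJ)/def2-SVP; reaction energies are differences between the reactant and the product, each at its lowest located minimum; electronic energies in the gas phase are used throughout. This step's reaction energy is 1.9 kcal/mol at B3LYP-D3(BJ)/def2-SVP and -12.7 kcal/mol at B3LYP-D3(BJ)/def2-TZVP: a shift of -14.6 kcal/mol; the two levels give the reaction energy opposite signs. In this class, with 97 steps counted, the shift has its median at -14.5 kcal/mol; -15.4 kcal/mol to -13.2 kcal/mol holds eight of ten; this step is among those counted and lies inside that span. Given a further step of the class, the reaction energy at B3LYP-D3(BJ)/def2-TZVP is estimated as the one at B3LYP-D3(BJ)/def2-SVP less 14.5 kcal/mol, with a margin of 1.3 kcal/mol (how far the span above reaches from its median); it is the shift's spread that the margin measures: how near either level comes to the true value is another matter. Applied to this step, the rule turns 1.9 kcal/mol into -12.6 kcal/mol (less 14.5 kcal/mol), against -12.7 kcal/mol at B3LYP-D3(BJ)/def2-TZVP, 0.1 kcal/mol away, inside the margin.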